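Pair notes, nitrile oxide plus alkene. Read the drawings before anything else. In `[O-:5][N+:6]#[C:4]Br` a bromine sits directly on C4, the carbon of the nitrile oxide; in `CC[C:4]#[N+:6][O-:5]` an ethyl group sits on that same carbon. In both, C4 is bonded to N6, and N6 to O5. The alkene is `[CH2:8]=[C:1](C)CC` in both members: C1 carries a methyl and an ethyl group, and C8 is a bare methylene end. The new bonds are C4-C1 and O5-C8, and the drawn product is a five-membered ring of C4, N6, O5, C8 and C1. Both groups stay on C4 in the drawn products. The one change therefore stands on an atom that gains a bond, and everything else is identical.

The forecaster reasoned that the alkene would donate into the empty orbital of the nitrile oxide. It reasoned that bromine would pull electron density out of that molecule and make it a better acceptor, while an ethyl group would push the other way. A second effect was expected at C1: an ethyl group on C4 should run into the alkyl groups there, and a compact bromine should tuck away. The forecaster expected the bromo member to have the lower barrier, and it judged that the electronic effect would supply the larger part of the gap.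

Energies from here on: barriers are counted from the separated molecules; unless something else is named they are given in electronic energy, in the gas phase, at ωB97M-V/def2-TZVP//B3LYP-D3(BJ)/def2-SVP. On direction, the blind forecast that the bromo member would have the lower barrier holds: the barrier in electronic energy above the separated molecules at ωB97M-V/def2-TZVP//B3LYP-D3(BJ)/def2-SVP in the gas phase for the ethyl member, 18.0 kcal/mol, is higher than that for the bromo member, 13.0 kcal/mol. The blind forecast of 2.5 kcal/mol for the gap by which the bromo member would lie below the other, both barriers taken in electronic energy above the separated molecules at ωB97M-V/def2-TZVP//B3LYP-D3(BJ)/def2-SVP in the gas phase, came out 2.5 kcal/mol too small. Set side by side in the calculation, the barrier in electronic energy above the separated molecules at ωB97M-V/def2-TZVP//B3LYP-D3(BJ)/def2-SVP in the gas phase of the ethyl member lies 5.0 kcal/mol above that of the bromo member.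

Now the two optimised transition states. To keep the terms straight, by bond order is meant the Wiberg bond order in the IAO basis, by charge the IAO charge, at B3LYP-D3(BJ)/def2-SVP. The changed group stands on C4. The bond to ask about next is C4-C1. C4-C1 at the transition state of the bromo member, 2.30 Å, is longer than that bond at the transition state of the ethyl member, 2.22 Å. O5 is one atom removed from C4, through N6, and O5-C8 is the next bond to look at. O5-C8 at the transition state of the ethyl member, 2.28 Å, is shorter than that bond at the transition state of the bromo member, 2.36 Å. Position along the path: the transition state is early in both members.

Charges now, starting at the atom that carries the change: the charge on C4 at the transition state of the bromo member, -0.14 e, is more negative than that at the transition state of the ethyl member, 0.02 e. C1, at the other end of that new bond, comes next: the charge on C1 at the transition state of the bromo member, 0.03 e, is more positive than that at the transition state of the ethyl member, 0.00 e. For O5, the charge on O5 at the transition state of the ethyl member, -0.32 e, is more negative than that at the transition state of the bromo member, -0.29 e. At C8, the charge on C8 at the transition state of the bromo member, -0.26 e, and that at the transition state of the ethyl member, -0.26 e, are about the same.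

The step ends at `CC[C@]1(C)CON=C1Br` and `CCC1=NOC[C@]1(C)CC`. Here the reaction energy in electronic energy between the separate, relaxed molecules of the two sides at ωB97M-V/def2-TZVP//B3LYP-D3(BJ)/def2-SVP in the gas phase for the ethyl member, -47.1 kcal/mol, is higher than that for the bromo member, -57.4 kcal/mol. The barrier in electronic energy above the separated molecules at B3LYP-D3(BJ)/def2-SVP in the gas phase for the bromo member, 7.7 kcal/mol, is lower than that for the ethyl member, 13.2 kcal/mol.

And the C4-C1 distance at the transition state, does it go with the barrier in this pair?

In this pair the lower barrier in electronic energy above the separated molecules at ωB97M-V/def2-TZVP//B3LYP-D3(BJ)/def2-SVP in the gas phase goes with the longer C4-C1 distance at the transition state.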